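Student: When propane and the formyl hydrazine swap a hydrogen for a formyl group, what happens along the way, and how high is the climb?

Start with what the drawings show. The reactants are `C[CH2:9]C` and `N[N:5](O)[CH:1]=O`, and the products are `C[CH:9](C)[CH:1]=O` and `N[NH:5]O`. C9 is the middle carbon of propane: it carries two methyl groups and the hydrogen H9. N5 carries an amino group, a hydroxy group and the formyl carbon C1, which is double-bonded to oxygen and holds its own hydrogen. Four bonds are involved. C9-C1 forms and H9-N5 forms. C9-H9 breaks and N5-C1 breaks. At the transition state the reacting atoms C9, H9, N5 and C1 close a ring of four atoms.

Now a forecast made from the structures alone. The forecaster reasoned that nothing in either partner offers a route through an intermediate, so a single saddle and a single stage should be all there is. It reasoned that the conjugation of N5 with the carbonyl group should make N5-C1 costly to stretch. The groups on C9 and N5 were expected to give no help, and a four-membered exchange of this kind was expected to cost a great deal of energy. The forecaster thought that the light hydrogen should move before the heavy atoms, so that C9-H9 would change ahead of C9-C1. With the heavy-atom bonds only partly changed at that moment, the saddle point was expected near the middle of the path.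

Two conventions before we walk the path. On energies: unless something else is named, an energy here is an electronic energy at B3LYP-D3(BJ)/def2-SVP in the gas phase, and a barrier is counted from the complex of the two partners. On the bonding measures: by bond order is meant the Wiberg bond order in the IAO basis, by charge the IAO charge.

Look at the four-membered ring on the reactant side of the saddle point, and note where H9 sits between C9 and N5: at 25% of the stretch of the path in which the bonds change the electronic energy at B3LYP-D3(BJ)/def2-SVP in the gas phase is 53.4 kcal/mol above the complex of the two partners, with C9-C1 at 2.20 Å (bond order 0.13), H9-N5 at 1.59 Å (0.08), C9-H9 at 1.09 Å (0.71), N5-C1 at 1.54 Å (0.86).

Next comes the top. There the calculation finds a barrier of 72.8 kcal/mol in electronic energy above the complex of the two partners at B3LYP-D3(BJ)/def2-SVP in the gas phase. On the same geometry, a second method yields a barrier of 73.8 kcal/mol in electronic energy above the complex of the two partners at ωB97M-V/def2-TZVP//B3LYP-D3(BJ)/def2-SVP in the gas phase. As to the height, the blind forecast of 70.0 kcal/mol for the barrier in electronic energy above the complex of the two partners at B3LYP-D3(BJ)/def2-SVP in the gas phase was 2.8 kcal/mol too low.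

Where on the path does this top lie? The transition state lies at 34% of the stretch of the path in which the bonds change. Regarding its character, the blind forecast that the transition state would be central holds: judged by how far the bond changes have come, the transition state is central.

Do the two bonds to the hydrogen change one after the other? In the calculation, along the path C9-H9 and H9-N5 change together. The sequence of hydrogen loss and carbon-carbon bonding: the blind forecast that C9-H9 would change before C9-C1 along the path gets no firm call, and the numbers on the reactant side point both ways: the bond orders lean for it, putting C9-H9 ahead, but by length C9-H9 has not yet stretched while C9 and C1 are already closing in.

The forecast that the path would run in one stage holds: the path has a single stage.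

Finally go to the product end and look at the bond between N5 and the formyl carbon beside the other three: at 100% of the stretch of the path in which the bonds change the electronic energy at B3LYP-D3(BJ)/def2-SVP in the gas phase is 11.7 kcal/mol above the complex of the two partners, with C9-C1 at 1.53 Å (bond order 0.96), H9-N5 at 1.02 Å (0.89), C9-H9 at 2.89 Å (0.00), N5-C1 at 2.14 Å (0.25).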